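Before any energy, look at what each reacting atom carries in `C[C:5]#[N+:3][S-:1].C[C:7](C)=[CH:6]c1ccoc1>>C[C:5]1=[N:3][S:1][C:7](C)(C)[C@H:6]1c1ccoc1`. The left partner, `C[C:5]#[N+:3][S-:1]`, is a nitrile sulfide. Its reacting atoms are a chain of three: C5, N3 and S1. C5 carries a methyl group and is triple-bonded to N3, N3 is drawn with a positive formal charge, and the terminal sulfur S1 is drawn with a negative one. The right partner, `C[C:7](C)=[CH:6]c1ccoc1`, is an alkene whose two ends carry different groups. C7 has two methyl groups and no hydrogen. C6 has one hydrogen and the furan ring, and that ring is joined through a carbon with no bond to the ring oxygen. None of the furan atoms is labelled, and the ring stands unchanged in the product as drawn.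

The two ends of the three-atom chain are the atoms that take up new partners. The labels say which way round: C5 joins C6, the carbon with the furan, and S1 joins C7, the carbon with the two methyl groups. The product is `C[C:5]1=[N:3][S:1][C:7](C)(C)[C@H:6]1c1ccoc1`. Its ring has five members: one sulfur, one nitrogen and three carbons. Going round, the atoms are S1, N3, C5, C6 and C7, and the nitrogen keeps its bond to the sulfur. In this one step C5-C6 and S1-C7 are new bonds, C5-N3 drops to a double bond and C6-C7 drops to a single bond. The formal charges of the left partner are gone in the product. C6 keeps its hydrogen and its furan ring and is drawn with one defined configuration. The question for anyone planning this reaction is how high the barrier of this step is.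

No structure was relaxed in a solvent: each number there rests on single points at the gas-phase geometries and is set against the gas phase; energies are electronic, at B3LYP-D3(BJ)/def2-SVP, the barrier counted from the complex of the two partners; 0.5 kcal/mol or less counts as about the same. For this step the calculation finds a barrier of 16.6 kcal/mol in the gas phase. In acetonitrile the conductor-like model raises the barrier by 1.6 kcal/mol and SMD raises it by 2.3 kcal/mol. In toluene the conductor-like model raises the barrier by 0.8 kcal/mol and SMD raises it by 1.6 kcal/mol. Of the two solvents in the conductor-like model, acetonitrile gives the higher barrier, by 0.8 kcal/mol. Charges are IAO charges. The labelled atoms are the sulfur S1, the nitrogen N3 and the methyl-bearing carbon C5 of the nitrile sulfide, with the furan-bearing carbon C6 and the dimethyl carbon C7 of the alkene: C5-C6 and S1-C7 form, C5-N3 drops to a double bond and C6-C7 drops to a single bond. At the transition state the labelled atoms bear about as much charge, signs aside, as at the reactant end of the path. Of every 100 steps computed alike whose labelled atoms bear about as much charge, signs aside, at the transition state, acetonitrile in the conductor-like model lowers the barrier in 48, leaves it about the same in 35 and raises it in 17: this step is one of the 17 with the higher barrier; in SMD acetonitrile raises this step's barrier.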